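In `CC[C:2]([CH:3]=[CH2:5])=[CH2:4].FC(F)[CH:7]=[O:8]>>CC[C:2]1=[CH:3][CH2:5][C@@H:7](C(F)F)[O:8][CH2:4]1`, an ethyl group sits on C2, directly beside the methylene end C4, while C3 carries one hydrogen and the other methylene end, C5, carries nothing but hydrogens. On the partner, C7 bears a difluoromethyl group and one hydrogen, and it is doubly bonded to O8. Neither C4 nor C5 has a substituent of its own, and C7 has the only group that stands directly on an atom that forms a new σ bond.

As drawn, from left to right, this step is a hetero-Diels-Alder reaction of a diene with a heterodienophile.

Which bonds must change to get from the left side to the right? C5-C7 forms and C4-O8 forms, and these two new bonds close the ring of the product. C7-O8 drops to a single bond. In the carbon chain, C5-C3 and C2-C4 each drop to a single bond, and C3-C2 rises to a double bond. The ethyl group stays on C2 throughout.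

Where does the geometry come from? The saddle point and the minima on both sides were optimised at B3LYP-D3(BJ)/def2-SVP, in gas phase, and every other level named below is a single point on those structures. At the saddle point the reacting atoms form a ring of six atoms, and the arrangement is exo, with difluoromethyl as the reference group.

How high is the barrier to this step? Here the level is B3LYP-D3(BJ)/def2-SVP in the gas phase, energies are told in electronic energy and a barrier is measured from the separated molecules, save where something else is named. For the saddle point, the calculation finds a barrier of 12.5 kcal/mol at B3LYP-D3(BJ)/def2-SVP in the gas phase, in electronic energy, above the separated molecules.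

What do the other levels say of the same saddle point? The first single point yields a barrier of 19.7 kcal/mol at B3LYP/def2-SVP//B3LYP-D3(BJ)/def2-SVP in the gas phase, in electronic energy, above the separated molecules. The second brings a barrier of 10.9 kcal/mol at PBE0-D3(BJ)/def2-SVP//B3LYP-D3(BJ)/def2-SVP in the gas phase, in electronic energy, above the separated molecules. The third comes out with a barrier of 19.7 kcal/mol at M06-2X/def2-TZVP//B3LYP-D3(BJ)/def2-SVP in the gas phase, in electronic energy, above the separated molecules.

And where does the product lie against the starting molecules? The optimised structures of both sides give a reaction energy of -35.1 kcal/mol at B3LYP-D3(BJ)/def2-SVP in the gas phase, in electronic energy, between the separate, relaxed molecules of the two sides. The single points, in the same sequence as before, begin with a reaction energy of -30.0 kcal/mol at B3LYP/def2-SVP//B3LYP-D3(BJ)/def2-SVP in the gas phase, in electronic energy, between the separate, relaxed molecules of the two sides. Then stands a reaction energy of -44.1 kcal/mol at PBE0-D3(BJ)/def2-SVP//B3LYP-D3(BJ)/def2-SVP in the gas phase, in electronic energy, between the separate, relaxed molecules of the two sides. The sequence closes with a reaction energy of -35.2 kcal/mol at M06-2X/def2-TZVP//B3LYP-D3(BJ)/def2-SVP in the gas phase, in electronic energy, between the separate, relaxed molecules of the two sides.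

One question remains: how far does each single-point barrier lie from the barrier at the level of the geometry, and in which direction? The levels come in the same sequence once more.

From B3LYP-D3(BJ)/def2-SVP to B3LYP/def2-SVP//B3LYP-D3(BJ)/def2-SVP the barrier, counted from the separated molecules, rises by 7.2 kcal/mol; both barriers are in electronic energy in the gas phase.

From B3LYP-D3(BJ)/def2-SVP to PBE0-D3(BJ)/def2-SVP//B3LYP-D3(BJ)/def2-SVP the barrier, counted from the separated molecules, falls by 1.6 kcal/mol; both barriers are in electronic energy in the gas phase.

From B3LYP-D3(BJ)/def2-SVP to M06-2X/def2-TZVP//B3LYP-D3(BJ)/def2-SVP the barrier, counted from the separated molecules, rises by 7.2 kcal/mol; both barriers are in electronic energy in the gas phase.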